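`Fc1c(F)c(F)c([N:4]=[N+:1]=[N-:2])c(F)c1F.N#CC[CH:3]=[CH2:8]`

The ring in which the bonds change holds five reacting atoms at the saddle point, N4, N1, N2, C3 and C8, in the reaction `Fc1c(F)c(F)c([N:4]=[N+:1]=[N-:2])c(F)c1F.N#CC[CH:3]=[CH2:8]>>N#CC[C@H:3]1[N:2]=[N:1][N:4](c2c(F)c(F)c(F)c(F)c2F)[CH2:8]1`.

As drawn, from left to right, this step is a 1,3-dipolar cycloaddition of an azide to an alkene.

Which atoms meet? N4 carries the pentafluorophenyl ring, N1 is the middle nitrogen of the azide and N2 is its terminal nitrogen. C3 carries the cyanomethyl group, and C8 is the methylene end of the alkene. Two bonds form, N4-C8 and N2-C3. In the product, C8-C3 drops to a single bond and N4-N1 drops to a single bond.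

Where do the structures come from? The saddle point and the minima on both sides were optimised at B3LYP-D3(BJ)/def2-SVP. Every other level named below is a single point on those geometries. That leaves two open questions: how high is the barrier at each level, and what is the reaction energy at each?

What is the answer at the level of the optimisation? The setting, unless another is named: electronic energy, B3LYP-D3(BJ)/def2-SVP, the gas phase, with a barrier measured from the separated molecules. In the calculation the step has a barrier of 9.8 kcal/mol at B3LYP-D3(BJ)/def2-SVP in the gas phase, in electronic energy, above the separated molecules. Its two sides are separated by a -27.8 kcal/mol reaction energy at B3LYP-D3(BJ)/def2-SVP in the gas phase, in electronic energy, between the separate, relaxed molecules of the two sides.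

What does B3LYP/6-31G(d) give? On those geometries the step has a barrier of 16.9 kcal/mol at B3LYP/6-31G(d)//B3LYP-D3(BJ)/def2-SVP in the gas phase, in electronic energy, above the separated molecules. For the two sides, it yields a -22.7 kcal/mol reaction energy at B3LYP/6-31G(d)//B3LYP-D3(BJ)/def2-SVP in the gas phase, in electronic energy, between the separate, relaxed molecules of the two sides. Set against B3LYP-D3(BJ)/def2-SVP, B3LYP/6-31G(d)//B3LYP-D3(BJ)/def2-SVP raises the barrier, counted from the separated molecules, by 7.1 kcal/mol; both barriers are in electronic energy in the gas phase.

Next comes another functional and another basis set: what does M06-2X/6-311+G(d,p) give? Here the step carries a barrier of 14.5 kcal/mol at M06-2X/6-311+G(d,p)//B3LYP-D3(BJ)/def2-SVP in the gas phase, in electronic energy, above the separated molecules. The two sides stand at a -31.0 kcal/mol reaction energy at M06-2X/6-311+G(d,p)//B3LYP-D3(BJ)/def2-SVP in the gas phase, in electronic energy, between the separate, relaxed molecules of the two sides. Set against B3LYP-D3(BJ)/def2-SVP, M06-2X/6-311+G(d,p)//B3LYP-D3(BJ)/def2-SVP raises the barrier, counted from the separated molecules, by 4.7 kcal/mol; both barriers are in electronic energy in the gas phase.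

One level remains, and it has the basis set of the optimisation: what does ωB97X-D/def2-SVP give? On the same geometries the step has a barrier of 14.2 kcal/mol at ωB97X-D/def2-SVP//B3LYP-D3(BJ)/def2-SVP in the gas phase, in electronic energy, above the separated molecules. Between the two sides it gives a -34.2 kcal/mol reaction energy at ωB97X-D/def2-SVP//B3LYP-D3(BJ)/def2-SVP in the gas phase, in electronic energy, between the separate, relaxed molecules of the two sides. Set against B3LYP-D3(BJ)/def2-SVP, ωB97X-D/def2-SVP//B3LYP-D3(BJ)/def2-SVP raises the barrier, counted from the separated molecules, by 4.4 kcal/mol; both barriers are in electronic energy in the gas phase.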